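`Cl/[CH:5]=[CH:9]/[CH:3]=[CH2:8].O=C[CH:6]=[CH2:2]`

Look at the ring of six reacting atoms that the saddle point holds: C8, C3, C9, C5, C2 and C6. You have two molecules to begin with, the diene `Cl/[CH:5]=[CH:9]/[CH:3]=[CH2:8]` and its partner `O=C[CH:6]=[CH2:2]`. What do the drawn structures tell you? C8-C6 forms and C5-C2 forms, two new bonds in all. C8-C3 drops to a single bond, C9-C5 drops to a single bond, and C6-C2 drops to a single bond. C3-C9 rises to a double bond. The chlorine stands on C5 and the aldehyde group on C6, and you find both again in the product `O=C[C@@H]1CC=C[C@H](Cl)C1`. The transition state is endo, with the diene s-cis.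

The saddle point and the minima on both sides were optimised at B3LYP-D3(BJ)/def2-SVP in the gas phase. Every other level is a single point on those geometries. How high is the barrier, and how does the number differ from level to level? You need a convention for that: barriers are counted from the separated molecules; unless something else is named they are given in electronic energy, in the gas phase, at B3LYP-D3(BJ)/def2-SVP.

Start with the geometry's own level, where the optimised structures yield a barrier in electronic energy above the separated molecules at B3LYP-D3(BJ)/def2-SVP in the gas phase that comes to 10.7 kcal/mol. Now go through the other levels by name. You get a barrier in electronic energy above the separated molecules at B3LYP/6-31G(d)//B3LYP-D3(BJ)/def2-SVP in the gas phase that comes to 20.5 kcal/mol. Next comes a barrier in electronic energy above the separated molecules at B3LYP-D3(BJ)/6-31G(d)//B3LYP-D3(BJ)/def2-SVP in the gas phase that comes to 10.7 kcal/mol. Then you meet a barrier in electronic energy above the separated molecules at B3LYP-D3(BJ)/def2-TZVP//B3LYP-D3(BJ)/def2-SVP in the gas phase that comes to 14.8 kcal/mol. After it stands a barrier in electronic energy above the separated molecules at ωB97X-D/def2-SVP//B3LYP-D3(BJ)/def2-SVP in the gas phase that comes to 15.0 kcal/mol. The list of barriers ends with a barrier in electronic energy above the separated molecules at ωB97X-D/def2-TZVP//B3LYP-D3(BJ)/def2-SVP in the gas phase that comes to 18.9 kcal/mol.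

And the reaction energy? At the geometry's own level the calculation finds a reaction energy of -44.6 kcal/mol in electronic energy between the separate, relaxed molecules of the two sides at B3LYP-D3(BJ)/def2-SVP in the gas phase. At the end of our list of levels you find a reaction energy of -44.9 kcal/mol in electronic energy between the separate, relaxed molecules of the two sides at ωB97X-D/def2-TZVP//B3LYP-D3(BJ)/def2-SVP in the gas phase.

What does each change of level do to the barrier? Take them in the same order. In electronic energy in the gas phase, the change from B3LYP-D3(BJ)/def2-SVP to B3LYP/6-31G(d)//B3LYP-D3(BJ)/def2-SVP raises the barrier, counted from the separated molecules, by 9.8 kcal/mol. In electronic energy in the gas phase, the change from B3LYP-D3(BJ)/def2-SVP to B3LYP-D3(BJ)/6-31G(d)//B3LYP-D3(BJ)/def2-SVP moves the barrier, counted from the separated molecules, by 0.1 kcal/mol, which counts as about the same. In electronic energy in the gas phase, the change from B3LYP-D3(BJ)/def2-SVP to B3LYP-D3(BJ)/def2-TZVP//B3LYP-D3(BJ)/def2-SVP raises the barrier, counted from the separated molecules, by 4.2 kcal/mol. In electronic energy in the gas phase, the change from B3LYP-D3(BJ)/def2-SVP to ωB97X-D/def2-SVP//B3LYP-D3(BJ)/def2-SVP raises the barrier, counted from the separated molecules, by 4.3 kcal/mol. In electronic energy in the gas phase, the change from B3LYP-D3(BJ)/def2-SVP to ωB97X-D/def2-TZVP//B3LYP-D3(BJ)/def2-SVP raises the barrier, counted from the separated molecules, by 8.3 kcal/mol.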